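Let me look at the structures as drawn. The diene is `CO[C:1]1=[CH:3]C[CH:7]=[CH:5]1`, a five-membered ring with a methoxy group on C1. C1 is an internal diene carbon, double-bonded to C3 and singly bonded to C5. C5 is double-bonded to C7. A methylene group links C3 and C7, and those two atoms are the ends of the diene. C3 sits right next to the carbon with the methoxy group. C7 has no direct bond to C1. The partner is the alkyne `N#C[C:4]#[CH:6]`. The cyano group stands on C4, and C6 carries a hydrogen.

Now the fork. I can join the ends of the diene to the ends of the alkyne in two ways. On path 2, C3-C4 and C7-C6 form, giving `CO[C:1]1=[CH:5][C@@H:7]2[CH:6]=[C:4](C#N)[C@H:3]1C2`. On path 1, C3-C6 and C7-C4 form, giving `CO[C:1]1=[CH:5][C@H:7]2C[C@@H:3]1[CH:6]=[C:4]2C#N`. Each path makes two new bonds, and in each the reacting atoms form a ring of six atoms at the transition state. The remaining changes are shared. C1-C5 rises to a double bond. C3-C1 drops to a single bond, and C5-C7 drops to a single bond too. The triple bond C4-C6 becomes a double bond. One question splits the paths: which alkyne carbon meets C3?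

The forecaster reasoned that the methoxy group would push electron density through the diene. It reasoned that C3 would end up with the largest share of the donor orbital. It thought that C7 would stay comparatively ordinary. The forecaster argued that the cyano group would pull density from C4 and leave C6 as the most electrophilic end of the alkyne. Pairing the richest terminus with the poorest carbon should give the best stabilised transition state, and that pairing would be C3 with C6. Path 2 would mismatch the polarisation by joining C3 to the carbon with the cyano group. The forecaster expected that path 1 would have the lower barrier.

What follows is electronic energy at ωB97M-V/def2-TZVP on geometries from B3LYP-D3(BJ)/def2-SVP in the gas phase wherever nothing else is named, with each barrier counted from the separated molecules. On the two barriers: the blind forecast that path 1 would have the lower barrier does not hold: the barrier in electronic energy above the separated molecules at ωB97M-V/def2-TZVP//B3LYP-D3(BJ)/def2-SVP in the gas phase on path 2, 16.2 kcal/mol, and that on path 1, 16.3 kcal/mol, are about the same. Set side by side, the barrier in electronic energy above the separated molecules at ωB97M-V/def2-TZVP//B3LYP-D3(BJ)/def2-SVP in the gas phase of path 1 and that of path 2 lie 0.1 kcal/mol apart, which counts as about the same. Path 2 and path 1 lie too close to name a winner.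

What do the two transition states look like? I need the bonds next. The bond orders are of Wiberg's kind, in the IAO basis and the charges are IAO charges, at B3LYP-D3(BJ)/def2-SVP. I start with the pair C3-C4 and C7-C6. C3-C4 stands at 24% of its change in bond order at the transition state of path 2, while C7-C6 stands at 41% of its change in bond order. C7-C6 is further along than C3-C4 at the transition state of path 2. Now the pair C3-C6 and C7-C4. C3-C6 stands at 43% of its change in bond order at the transition state of path 1, while C7-C4 stands at 15% of its change in bond order. At the transition state of path 1, C3-C6 is further along than C7-C4. Where do both stand on the way to the products? The transition state is early in both paths.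

Next I check the charges at the two ends of the diene. The charge on C3 at the transition state of path 1, -0.15 e, is more positive than that at the transition state of path 2, -0.18 e. At the other end of the diene, the charge on C7 at the transition state of path 2, -0.10 e, and that at the transition state of path 1, -0.09 e, are about the same. The alkyne carbons come next. The calculation has -0.10 e on C4 at the transition state of path 2 and -0.16 e on C6. The other saddle point has -0.14 e on C6 at the transition state of path 1 and -0.13 e on C4.

Then the two products. The reaction energy in electronic energy between the separate, relaxed molecules of the two sides at ωB97M-V/def2-TZVP//B3LYP-D3(BJ)/def2-SVP in the gas phase on path 2, -40.9 kcal/mol, and that on path 1, -41.2 kcal/mol, are about the same. One more pair of barriers remains. The barrier in electronic energy above the separated molecules at B3LYP-D3(BJ)/def2-SVP in the gas phase on path 2, 10.0 kcal/mol, and that on path 1, 9.2 kcal/mol, are about the same.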